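`C[C@@:8]1(C2CC2)[CH:9]=[CH:7][C:5]1=O`

Between atoms that start apart, no bond has to be made, and the one bond that has to break is C5-C8: `C[C@@:8]1(C2CC2)[CH:9]=[CH:7][C:5]1=O>>C/[C:8](C1CC1)=[CH:9]/[CH:7]=[C:5]=O`. As drawn, from left to right, this step is an electrocyclic ring opening of a cyclobutenone to a vinylketene. The reactant, `C[C@@:8]1(C2CC2)[CH:9]=[CH:7][C:5]1=O`, is a four-membered ring of C5, C7, C9 and C8. C5 carries the carbonyl oxygen, C8 is a quaternary ring carbon bearing a methyl group and a cyclopropyl group, and C7 and C9 are the two ring carbons joined by the drawn double bond, each with one hydrogen. C5 and C8 are neighbours in the ring. In the product, `C/[C:8](=[CH:9]/[CH:7]=[C:5]=O)C1CC1`, the four carbons form an open chain running C8, C9, C7, C5, with the oxygen still on C5 and the methyl and cyclopropyl groups still on C8. The double bonds are redrawn along that chain: C7-C9 drops to a single bond, C9-C8 rises to a double bond and C5-C7 rises to a double bond, which leaves C5 with two double bonds, one to C7 and one to oxygen. The cyclopropyl ring is drawn intact on both sides. What the drawings leave open is how the change runs along the path.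

Here the level is B3LYP-D3(BJ)/def2-SVP in the gas phase, energies are told in electronic energy and a barrier is measured from the minimum at the reactant end of the path, save where something else is named. By bond order is meant the Wiberg bond order in the IAO basis, by charge the IAO charge. The path runs in one stage. The bond to follow along it is C5-C8. 25% of the way along the stretch of the path in which the bonds change, the electronic energy at B3LYP-D3(BJ)/def2-SVP in the gas phase lies 16.2 kcal/mol above the minimum at the reactant end of the path; C5-C8 measures 1.81 Å (bond order 0.74). At which place in the stretch has C5-C8 made half of its change? C5-C8 has made half of its change by 53% of the stretch of the path in which the bonds change. Where does the transition state lie? 58% of that stretch lies before the transition state. How high does it stand? In the calculation, the transition state has a barrier of 26.6 kcal/mol at B3LYP-D3(BJ)/def2-SVP in the gas phase, in electronic energy, above the minimum at the reactant end of the path. Next to it stands a barrier of 30.3 kcal/mol at ωB97M-V/def2-TZVP//B3LYP-D3(BJ)/def2-SVP in the gas phase, in electronic energy, above the minimum at the reactant end of the path. How far has C5-C8 travelled on the bond-order scale at the transition state? Early or late is judged here by the bond order: the breaking bond has come 58% of its way at the transition state (early under 40%, late over 60%), which makes it central; the place on the way, in per cent of the stretch, is a second measure. Then the atoms to look at are again C5 and C8. 76% of the way along the stretch of the path in which the bonds change, the electronic energy at B3LYP-D3(BJ)/def2-SVP in the gas phase lies 23.2 kcal/mol above the minimum at the reactant end of the path; C5-C8 measures 2.25 Å (bond order 0.23). From the point at 76% of that stretch the energy has 29.9 kcal/mol yet to fall to the minimum at the product end of the path. The step has a reaction energy of -6.7 kcal/mol at B3LYP-D3(BJ)/def2-SVP in the gas phase, in electronic energy, between the minima at the two ends of the path.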